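The case under discussion is the step `CCC[N+:3](=[CH2:10])[CH-:5]/[CH:1]=[C:6](/C)[CH3:9]>>CCC[N:3]([CH3:10])/[CH:5]=[CH:1]\[C:6](C)=[CH2:9]`. In the reactant, N3 carries a propyl group, the methylene carbon C10 and the carbon C5, and the drawing gives N3 a positive and C5 a negative formal charge. C5 is joined to C1, and C1 to C6, which bears two methyl groups; one of these is C9, the carbon that holds H9. The step drawn here, read from left to right, is a [1,6] shift of hydrogen from a methyl group, cis to the dipole on the far carbon of the vinyl group, to the methylene end of a vinyl azomethine ylide, giving an N-methyl-1-aminodiene.

The drawing fixes the bookkeeping. H9-C9 breaks and H9-C10 forms. C9-C6 rises to a double bond, as does C1-C5; C6-C1 drops to a single bond, as does N3-C10. C10 ends as a methyl group on nitrogen.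

The structures alone leave the transition state open. For what comes, the bond orders are of Wiberg's kind, in the IAO basis and the charges are IAO charges, at B3LYP-D3(BJ)/def2-SVP. How long are the two bonds to H9 at the saddle point, how far has each come, and where between the two ends does that point lie?

The optimised transition state has lengths of 1.52 Å for H9-C10 and 1.28 Å for H9-C9 at the transition state. In terms of bond order, H9-C10 has covered 34% of the way to its product bond order, and H9-C9 has covered 36% of the way to its product bond order. Has either bond come further than the other? At the transition state, H9-C9 and H9-C10 are about equally far along, with a synchronicity of 0.98 at the transition state. As for the position of this point, the transition state is early, and the path has a single stage.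

What of the chain between C5 and C9, and of the bond from N3 to C10? The saddle point shows a C9-C6 bond order of 1.27 at the transition state and a C1-C5 bond order of 1.40. Alongside these stand a C6-C1 bond order of 1.45 and an N3-C10 bond order of 1.21.

What charge does the travelling hydrogen carry? The calculation places H9 with a charge of 0.13 e at the reactant end of the path and H9 with a charge of 0.14 e at the transition state.

How high is the climb, and where does the step end? Here, what follows is electronic energy at ωB97M-V/def2-TZVP on geometries from B3LYP-D3(BJ)/def2-SVP in the gas phase, with each barrier counted from the minimum at the reactant end of the path, wherever nothing else is named. The calculation gives a 6.7 kcal/mol barrier above the minimum at the reactant end of the path, in electronic energy at ωB97M-V/def2-TZVP//B3LYP-D3(BJ)/def2-SVP in the gas phase. The step closes with a reaction energy of -26.3 kcal/mol between the minima at the two ends of the path, in electronic energy at ωB97M-V/def2-TZVP//B3LYP-D3(BJ)/def2-SVP in the gas phase.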